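`N[C:6](=[CH2:5])[C:9](N)=[C:2](N)N`

I start with the ring. Four carbons carry the whole event: C2, C9, C6 and C5. In the reactant `N[C:6](=[CH2:5])[C:9](N)=[C:2](N)N` they make an open chain. C5 is a methylene end, doubly bonded to C6. C6 bears one amino group and is singly bonded to C9. C9 bears one amino group and is doubly bonded to C2. C2 is the other end of the chain and bears two amino groups.

Now the product, `N[C:6]1=[C:9](N)[C:2](N)(N)[CH2:5]1`. The chain ends are joined, so the four carbons have become a four-membered ring. I go through the bonds one at a time. C2-C5 forms; it is the only new bond. C9-C2 drops to a single bond. C9-C6 rises to a double bond. C6-C5 drops to a single bond. No atom leaves and none arrives. All four amino groups stay on the carbons that held them. In the ring, C2 has four single bonds: two to nitrogen, one to C9, one to C5.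

That fixes what happens. It leaves open how it happens. I write down my questions. How close are C2 and C5 at a given point of the path, and what is the bond order between them there? What does each such point cost in energy? Where on the path does the transition state lie? How high is the barrier? Does the path run through one stage or several?

I need two conventions settled, and then I walk. On bonding: bond orders are Wiberg bond orders in the IAO basis and charges are IAO charges. On energies: unless something else is named, an energy here is an electronic energy at B3LYP-D3(BJ)/def2-SVP in the gas phase, and a barrier is counted from the minimum at the reactant end of the path.

I commit to C2-C5 as the bond to watch. It is the one that closes the ring. I take a point in the opening part of the stretch and look at the gap between the two chain ends. The calculation gives that at 24% of the stretch of the path in which the bonds change the electronic energy at B3LYP-D3(BJ)/def2-SVP in the gas phase is 32.5 kcal/mol above the minimum at the reactant end of the path, with C2-C5 at 2.53 Å (bond order 0.17).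

Next question: where is the top? According to the calculation, the transition state lies at 53% of the stretch of the path in which the bonds change. And judged by how far the bond changes have come, the transition state is central. I also want the place where the new bond is at the midpoint of its own change. The calculation gives that C2-C5 reaches half of its change at 54% of the stretch of the path in which the bonds change.

Then the shape of the whole route. The calculation finds that the path has a single stage.

Now I move to the product end and look at the same two carbons again. Is the ring bond there yet, and what does the energy say? By the calculation, at 99% of the stretch of the path in which the bonds change the electronic energy at B3LYP-D3(BJ)/def2-SVP in the gas phase is 24.8 kcal/mol above the minimum at the reactant end of the path, with C2-C5 at 1.66 Å (bond order 0.88).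

Last, the height of the top itself. For the ring closure the calculation gives a barrier of 40.7 kcal/mol in electronic energy above the minimum at the reactant end of the path at B3LYP-D3(BJ)/def2-SVP in the gas phase. On the same geometries, the second method gives a barrier of 40.8 kcal/mol in electronic energy above the minimum at the reactant end of the path at ωB97M-V/def2-TZVP//B3LYP-D3(BJ)/def2-SVP in the gas phase.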